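`FC(F)(F)C(F)(F)[C:3]1=[CH:7][CH2:6][CH2:1]1`

A pentafluoroethyl group sits on C3 in this reaction, attached through its difluorinated carbon, and that carbon carries the trifluoromethyl group: `FC(F)(F)C(F)(F)[C:3]1=[CH:7][CH2:6][CH2:1]1>>FC(F)(F)C(F)(F)[C:3]([CH:7]=[CH2:6])=[CH2:1]`. The step drawn here, read from left to right, is an electrocyclic ring opening of a cyclobutene.

Let us walk through the reactant together. You have a four-membered ring, and all four of its atoms are carbon. Which atoms are they? C3 and C7 are the alkene carbons, joined by the double bond of the ring. C3 bears the fluorinated side chain and no hydrogen, while its neighbour C7 bears one hydrogen. C6 and C1 are methylene carbons with two hydrogens each, and a single bond joins them. The ring closes through C1 on C3 and through C6 on C7. You can see, then, that the side chain stands on an alkene carbon, with C1 as the methylene carbon next to it. The other three ring carbons bear hydrogen and nothing else.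

What has to change? Look for the bond that is missing on the right of the arrow. It is C6-C1, and this is the one bond that breaks. No new connection between atoms appears anywhere in the step. What happens to the bonds that remain? C6-C7 rises to a double bond. C3-C1 rises to a double bond. C7-C3 drops to a single bond.

What do you have on the right, then? The product is an open-chain diene with no ring. C1 and C6 are its two methylene ends, and the pentafluoroethyl group stands on C3, an inner carbon of the chain.

In this class one molecule passes through the saddle point; level, geometries and harmonic frequencies: B3LYP-D3(BJ)/def2-SVP, gas phase; both barriers count from the reactant at its lowest located minimum. Vibrations keep half a quantum each even at absolute zero: the zero-point energy; its change on the way to the saddle point goes into the barrier. In electronic energy 35.2 kcal/mol, with zero-point energy 33.3 kcal/mol: this reaction's correction comes to -1.9 kcal/mol. In the 208 reactions counted for this class the median correction is -1.8 kcal/mol, four in five from -2.1 kcal/mol to -1.6 kcal/mol. A margin of 0.3 kcal/mol around the electronic barrier less 1.8 kcal/mol took in at least four in five of these reactions: keep it for a further reaction. 35.2 kcal/mol less 1.8 kcal/mol leaves 33.4 kcal/mol; computed: 33.3 kcal/mol; the gap, 0.1 kcal/mol, lies inside the margin.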